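Start with the left side of the drawing: a boron with two methoxy groups on it, a methylene next to the boron, then a carbon-carbon double bond whose other end carries a phenoxy group. The whole change is `CO[B:7](OC)[CH2:6]/[CH:1]=[CH:3]/Oc1ccccc1>>CO[B:7](OC)[C@@H:3](Oc1ccccc1)[CH:1]=[CH2:6]`. Label by label, B7 holds the two methoxy groups and sits on C6, C6 is joined to C1, and C1 is double-bonded to C3, which holds the phenoxy oxygen. On the right side, B7 sits on C3, the carbon with the phenoxy group, and C1 and C6 make up an alkene with a methylene end. C3 now carries four different groups: hydrogen, phenoxy, boron and the alkene carbon C1.

As drawn, from left to right, this step is a 1,3-borotropic shift of an allylboron compound. The phenoxy group stays on C3 throughout, and the two methoxy groups stay on B7. Reading the two sides against each other, B7-C3 forms and B7-C6 breaks. C6-C1 rises to a double bond, and C1-C3 drops to a single bond.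

When I plan a route, a barrier is a number I want to carry in my head, and that number always belongs to some level. The saddle point and the minima on both sides of it were optimised at B3LYP-D3(BJ)/def2-SVP, and every other level here is a single point on those geometries. What does each level give for this step? And how far from the number at the geometry's own level does each one land?

What follows is electronic energy at B3LYP-D3(BJ)/def2-SVP in the gas phase wherever nothing else is named, with each barrier counted from the reactant at its lowest located minimum. The starting number for this saddle point is a barrier of 42.2 kcal/mol in electronic energy above the reactant at its lowest located minimum at B3LYP-D3(BJ)/def2-SVP in the gas phase. A second functional on the same basis set gives a barrier of 37.7 kcal/mol in electronic energy above the reactant at its lowest located minimum at PBE0-D3(BJ)/def2-SVP//B3LYP-D3(BJ)/def2-SVP in the gas phase. A third functional on that basis set brings a barrier of 40.1 kcal/mol in electronic energy above the reactant at its lowest located minimum at ωB97X-D/def2-SVP//B3LYP-D3(BJ)/def2-SVP in the gas phase. Changing functional and basis set at once, the calculation gives a barrier of 41.6 kcal/mol in electronic energy above the reactant at its lowest located minimum at ωB97M-V/def2-TZVP//B3LYP-D3(BJ)/def2-SVP in the gas phase.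

Now the two ends of the step, in the same order of levels. The drawing alone leaves open how the two sides compare, so here too each level needs its own entry. The step as drawn comes out with a reaction energy in electronic energy between the separate, relaxed molecules of the two sides at B3LYP-D3(BJ)/def2-SVP in the gas phase that comes to 1.5 kcal/mol. Beside it stands a reaction energy in electronic energy between the separate, relaxed molecules of the two sides at PBE0-D3(BJ)/def2-SVP//B3LYP-D3(BJ)/def2-SVP in the gas phase that comes to 2.4 kcal/mol. Then comes a reaction energy in electronic energy between the separate, relaxed molecules of the two sides at ωB97X-D/def2-SVP//B3LYP-D3(BJ)/def2-SVP in the gas phase that comes to 2.0 kcal/mol. The set closes with a reaction energy in electronic energy between the separate, relaxed molecules of the two sides at ωB97M-V/def2-TZVP//B3LYP-D3(BJ)/def2-SVP in the gas phase that comes to 1.8 kcal/mol.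

How large is the gap between each single point and the geometry's own level? Take the barrier once more, level by level. In electronic energy in the gas phase, the change from B3LYP-D3(BJ)/def2-SVP to PBE0-D3(BJ)/def2-SVP//B3LYP-D3(BJ)/def2-SVP lowers the barrier, counted from the reactant at its lowest located minimum, by 4.5 kcal/mol. For the third functional, in electronic energy in the gas phase, the change from B3LYP-D3(BJ)/def2-SVP to ωB97X-D/def2-SVP//B3LYP-D3(BJ)/def2-SVP lowers the barrier, counted from the reactant at its lowest located minimum, by 2.1 kcal/mol. For the new functional with the new basis set, in electronic energy in the gas phase, the change from B3LYP-D3(BJ)/def2-SVP to ωB97M-V/def2-TZVP//B3LYP-D3(BJ)/def2-SVP moves the barrier, counted from the reactant at its lowest located minimum, by 0.6 kcal/mol, which counts as about the same.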